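We start with what the board gives us: `CC/[CH:5]=[N+:1](/C)[O-:8].C[C:9](C(F)F)=[CH2:2]>>CC[C@@H:5]1[N:1](C)[O:8][CH2:2][C@@:9]1(C)C(F)F`. On the left, C5 carries an ethyl group and a hydrogen, N1 carries a methyl group and the formal positive charge, and O8 carries the formal negative charge. On the alkene, C2 is a bare methylene end, while C9 carries a methyl group and a difluoromethyl group. Two bonds must form, C5-C9 and O8-C2. C5-N1 drops to a single bond and C9-C2 drops to a single bond. The product is a ring of five atoms: C5, N1, O8, C2 and C9.

The step drawn here, read from left to right, is a 1,3-dipolar cycloaddition of a nitrone to an alkene.

We are looking at one saddle point, the exo one. Endo and exo go by the alkene's methyl group here, and not by its difluoromethyl group. What is the barrier of this step, and in which energy do we quote it? How does the number move when we change the kind of energy, the level and the medium?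

We need a convention: here the level is ωB97M-V/def2-TZVP//B3LYP-D3(BJ)/def2-SVP in the gas phase, energies are told in electronic energy and a barrier is measured from the separated molecules, save where something else is named. The step then faces a 16.7 kcal/mol barrier at ωB97M-V/def2-TZVP//B3LYP-D3(BJ)/def2-SVP in the gas phase, in electronic energy, above the separated molecules.

Now we walk through the kinds of energy, one at a time. Next in line is an 18.2 kcal/mol barrier at ωB97M-V/def2-TZVP//B3LYP-D3(BJ)/def2-SVP in the gas phase, in electronic energy with zero-point energy, above the separated molecules. Then we reach a 17.5 kcal/mol barrier at ωB97M-V/def2-TZVP//B3LYP-D3(BJ)/def2-SVP in the gas phase, in enthalpy, above the separated molecules. The free energy of activation is the difference in Gibbs free energy between the saddle point and the separated reactants at a chosen temperature and standard state, the quantity that enters a rate constant. For that quantity we have a 31.7 kcal/mol barrier at ωB97M-V/def2-TZVP//B3LYP-D3(BJ)/def2-SVP in the gas phase, in free energy (harmonic, 1 atm), above the separated molecules. Now the low modes get their own treatment, and next comes a 32.2 kcal/mol barrier at ωB97M-V/def2-TZVP//B3LYP-D3(BJ)/def2-SVP in the gas phase, in free energy (low modes after Grimme, 1 atm), above the separated molecules. With the other standard state we arrive at a 29.8 kcal/mol barrier at ωB97M-V/def2-TZVP//B3LYP-D3(BJ)/def2-SVP in the gas phase, in free energy (harmonic, 1 M), above the separated molecules. Both choices at once give a 30.3 kcal/mol barrier at ωB97M-V/def2-TZVP//B3LYP-D3(BJ)/def2-SVP in the gas phase, in free energy (low modes after Grimme, 1 M), above the separated molecules. On the geometry's own level, going from electronic energy to free energy (harmonic, 1 atm) at B3LYP-D3(BJ)/def2-SVP in the gas phase raises the barrier, counted from the separated molecules, by 15.0 kcal/mol.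

Now we hold the structures fixed and change the level. On the geometries optimised at B3LYP-D3(BJ)/def2-SVP, the saddle point's and those of the minima on both sides, the barrier in electronic energy above the separated molecules in the gas phase comes to 10.8 kcal/mol at B3LYP-D3(BJ)/def2-SVP, 20.6 kcal/mol at B3LYP/6-31G(d), 16.4 kcal/mol at ωB97X-D/6-311+G(d,p), 18.7 kcal/mol at ωB97X-D/def2-TZVP and 16.7 kcal/mol at ωB97M-V/def2-TZVP. We can set each of these against the geometry's own level. Taking them in turn, with B3LYP-D3(BJ)/def2-SVP as the reference, B3LYP/6-31G(d)//B3LYP-D3(BJ)/def2-SVP gives a barrier, counted from the separated molecules, that is 9.8 kcal/mol higher, in electronic energy in the gas phase. Next, with B3LYP-D3(BJ)/def2-SVP as the reference, ωB97X-D/6-311+G(d,p)//B3LYP-D3(BJ)/def2-SVP gives a barrier, counted from the separated molecules, that is 5.6 kcal/mol higher, in electronic energy in the gas phase. And with B3LYP-D3(BJ)/def2-SVP as the reference, ωB97X-D/def2-TZVP//B3LYP-D3(BJ)/def2-SVP gives a barrier, counted from the separated molecules, that is 7.9 kcal/mol higher, in electronic energy in the gas phase.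

Last comes the medium, with two continuum models for each of two solvents. For the first solvent, going from the gas phase to a conductor-like polarizable continuum model of toluene at B3LYP-D3(BJ)/def2-SVP, in electronic energy, raises the barrier, counted from the separated molecules, by 1.5 kcal/mol, and going from the gas phase to the SMD (solvation model based on density) continuum model of toluene at B3LYP-D3(BJ)/def2-SVP, in electronic energy, raises the barrier, counted from the separated molecules, by 1.7 kcal/mol. For the second solvent, going from the gas phase to a conductor-like polarizable continuum model of acetonitrile at B3LYP-D3(BJ)/def2-SVP, in electronic energy, raises the barrier, counted from the separated molecules, by 3.0 kcal/mol, and going from the gas phase to the SMD (solvation model based on density) continuum model of acetonitrile at B3LYP-D3(BJ)/def2-SVP, in electronic energy, raises the barrier, counted from the separated molecules, by 2.2 kcal/mol.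

Where does the step lead? The step comes with a -18.1 kcal/mol reaction energy at B3LYP-D3(BJ)/def2-SVP in the gas phase, in electronic energy, between the minima at the two ends of the path. It also comes with a -23.6 kcal/mol reaction energy at ωB97M-V/def2-TZVP//B3LYP-D3(BJ)/def2-SVP in the gas phase, in electronic energy, between the minima at the two ends of the path.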